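`COc1ccccc1[N:4]=[N+:1]=[N-:2].C1[CH:9]=[CH:6]1`

Student: When the azide meets cyclopropene, what happens along the path, and where does the top of the hill lie?

Tutor: Begin with the ring in which the bonds change. It has five atoms: N4, N1 and N2 from the azide, C6 and C9 from the alkene. The azide is `COc1ccccc1[N:4]=[N+:1]=[N-:2]`. N4 carries the aryl group with its methoxy substituent, N1 is the middle nitrogen with the formal positive charge, and N2 is the terminal nitrogen with the formal negative charge. The other molecule is `C1[CH:9]=[CH:6]1`, a ring of three carbons in which C9 and C6 share the double bond. The product is `COc1ccccc1[N:4]1[N:1]=[N:2][C@H:6]2C[C@@H:9]12`.

Read the changes off these drawings. N4-C9 forms and N2-C6 forms, so the two ends of the azide each find one alkene carbon. N4-N1 drops to a single bond, and C9-C6 drops to a single bond as well. The small carbon ring is kept, and it is now joined along one edge to the new ring that holds the three nitrogens.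

That leaves things the drawings cannot tell. How long are the two new bonds at points along the way? Where on the path is the transition state? How do the two new bonds stand relative to each other there? How high is the barrier?

Two conventions are needed for what comes next. On energies, what follows is electronic energy at B3LYP-D3(BJ)/def2-SVP in the gas phase wherever nothing else is named, with each barrier counted from the complex of the two partners. On bonding, by bond order is meant the Wiberg bond order in the IAO basis, by charge the IAO charge.

Now walk from the reactant end. Look at the two gaps between nitrogen and carbon, since these are the distances that must close. In the calculation, 26% into the stretch of the path in which the bonds change, the electronic energy at B3LYP-D3(BJ)/def2-SVP in the gas phase stands at 14.0 kcal/mol above the complex of the two partners; N4-C9 is 2.29 Å long (bond order 0.18), N2-C6 is 2.33 Å long (0.19).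

Where is the summit? According to the computed path, the transition state comes at 34% of the stretch of the path in which the bonds change. And judged by how far the bond changes have come, the transition state is early. How do the two new bonds compare at that place? There N2-C6 and N4-C9 are about equally far along at the transition state. Does anything interrupt the passage, some resting place between the two ends? On that, the path has a single stage.

Go on past the summit and look at the same two gaps again, together with the energy. Further along, 51% into the stretch of the path in which the bonds change, the electronic energy at B3LYP-D3(BJ)/def2-SVP in the gas phase stands at 11.2 kcal/mol above the complex of the two partners; N4-C9 is 2.05 Å long (bond order 0.45), N2-C6 is 2.02 Å long (0.52).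

You can set the two points side by side yourself: read each length, each bond order and each energy against its counterpart.

If you want a single marker for each new bond, the calculation offers one. For the bond at the aryl-bearing nitrogen, N4-C9 is half changed at 55% of the stretch of the path in which the bonds change. For the bond at the terminal nitrogen, N2-C6 is half changed at 51% of that stretch.

What remains is the height of the hill. The path's own level yields a barrier of 14.8 kcal/mol in electronic energy above the complex of the two partners at B3LYP-D3(BJ)/def2-SVP in the gas phase. A second energy evaluated on the same geometries yields a barrier of 18.0 kcal/mol in electronic energy above the complex of the two partners at ωB97M-V/def2-TZVP//B3LYP-D3(BJ)/def2-SVP in the gas phase.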